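`C[CH2:4][N:6](N)[C:9](N)=O`

The bonds of this step change in a ring of four reacting atoms at the saddle point, C4, H4, C9 and N6, and the reaction as drawn is `C[CH2:4][N:6](N)[C:9](N)=O>>C/[CH:4]=[N:6]\N.N[CH:9]=O`. What changes in this step is this: a carbon-hydrogen bond forms, a carbon-hydrogen bond breaks, a carbon-nitrogen bond breaks and a carbon-nitrogen single bond becomes a double bond; the class of this step holds steps that start from one molecule, taken from two public data sets and computed anew, that share one pattern of such changes with it. The sorting looks at the changing bonds and at which of them share an atom, at nothing beyond in the molecule; the members hold up to 10 non-hydrogen atoms. The reactant is one neutral open-chain molecule, a semicarbazide with an ethyl group on its central nitrogen. That nitrogen, N6, carries three groups: the ethyl group through C4, an amino group, and the carbonyl carbon C9. C4 is the methylene carbon of the ethyl group; it bears a methyl group and two hydrogens, one of them H4. C9 bears the carbonyl oxygen and a second amino group. C4-H4 breaks, and H4 ends on the carbonyl carbon, where C9-H4 forms. N6-C9 breaks, and the molecule separates into two. C4-N6 rises to a double bond. One product is the hydrazone of acetaldehyde, with C4 bearing the methyl group and one hydrogen and N6 bearing the amino group; it is drawn with these two groups on the same side of the new double bond. The other product is formamide, in which C9 bears the former H4 in place of N6. The two barriers told here count from the minimum at the reactant end of the path; in this class one molecule passes through the saddle point; all at B3LYP-D3(BJ)/def2-SVP in the gas phase, the geometries and harmonic frequencies too. To the electronic barrier is added the change in zero-point energy, the energy that a molecule's vibrations keep even at absolute zero. The electronic barrier of this step, 91.6 kcal/mol, becomes 87.5 kcal/mol with zero-point energy: the correction amounts to -4.1 kcal/mol. Over 83 counted steps of the class: a median correction of -4.1 kcal/mol, -5.1 kcal/mol to -3.6 kcal/mol for four in five; this step's correction lies inside that range. On a further step of the class take 4.1 kcal/mol off the electronic barrier and keep a margin of 1.0 kcal/mol: that held in at least four of five counted steps. Here: 91.6 kcal/mol less 4.1 kcal/mol leaves 87.5 kcal/mol, against 87.5 kcal/mol computed: 0.0 kcal/mol apart, inside the margin.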